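The question: for the step `C[C:1]1(C)[C:3](=O)[CH:5]=[CH:8][NH:9]1>>C[C:1]1(C)[CH:8]([CH:5]=[C:3]=O)[NH:9]1`, how high is the barrier, how long are the forming and the breaking bond at the transition state, and on which side of the path does that point lie?

The forecaster could see the structures, the bonds that change, the level, the medium and what was asked. It could see no number of the calculation. In the reactant `C[C:1]1(C)[NH:9][CH:8]=[CH:5][C:3]1=O` the five ring atoms are C1, C3, C5, C8 and N9. C1 bears two methyl groups and is bonded to N9 and to the carbonyl carbon C3. C5 and C8 are joined by a double bond, and C8 is bonded to N9, which bears a hydrogen. In the product `C[C:1]1(C)[NH:9][CH:8]1[CH:5]=[C:3]=O` the atoms C1, C8 and N9 form a three-membered ring, and C8 carries a chain in which C5 is double-bonded to C3 and C3 to the oxygen. Read from these drawings, C1-C8 forms and C1-C3 breaks. C3-C5 rises to a double bond, and C8-C5 drops to a single bond. C1 thus moves from C3 to C8 and keeps its bond to N9.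

The forecaster pictured this as a shift of C1 across an allylic system. It reasoned that such a shift would have no orbitally comfortable concerted pathway. It expected a loose, biradicaloid transition state with C1 weakly held by both partners. The forecaster thought that the two methyl groups and the nitrogen beside C1 would stabilise any radical or cationic character there. The negative end should be spread over C8, C5, C3 and the oxygen, and that too was expected to help. Those effects should lower the cost somewhat compared with a bare hydrocarbon shift. Against that, the forecaster judged the product poor. It reasoned that a three-membered ring and a ketene would replace a conjugated enaminone, so the step should be uphill. An uphill step would put the transition state toward the product side. The forecaster expected C1-C3 to be stretched and the forming C1-C8 bond to be fairly advanced. It concluded that the transition state would be late. It inferred a distance for each of these two bonds. The barrier was thought to combine the intrinsic difficulty of the shift with the energy needed to go uphill.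

The calculation now takes these questions in turn. For the energies, barriers are counted from the minimum at the reactant end of the path; unless something else is named they are given in electronic energy, in the gas phase, at ωB97M-V/def2-TZVP//B3LYP-D3(BJ)/def2-SVP. Across the whole step the calculation gives a 37.9 kcal/mol reaction energy in electronic energy between the minima at the two ends of the path at ωB97M-V/def2-TZVP//B3LYP-D3(BJ)/def2-SVP in the gas phase. To get across, the molecule faces a barrier in electronic energy above the minimum at the reactant end of the path at ωB97M-V/def2-TZVP//B3LYP-D3(BJ)/def2-SVP in the gas phase that comes to 88.7 kcal/mol. The blind forecast of 52.0 kcal/mol for the barrier in electronic energy above the minimum at the reactant end of the path at ωB97M-V/def2-TZVP//B3LYP-D3(BJ)/def2-SVP in the gas phase was 36.7 kcal/mol too low.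

The geometry comes next. For the breaking bond the optimised structures have C1-C3 at 1.56 Å at the reactant end of the path and C1-C3 at 2.77 Å at the transition state. The forecast of 2.35 Å for C1-C3 was 0.42 Å too short. For the forming bond the computed path has C1-C8 at 1.50 Å at the product end of the path and C1-C8 at 2.06 Å at the transition state. The forecast of 1.95 Å for C1-C8 was 0.11 Å too short, which counts as a hit.

How far each bond has come is a question of bond orders, and here charges are IAO charges and bond orders are Wiberg bond orders in the IAO basis, at B3LYP-D3(BJ)/def2-SVP. The optimised saddle point has a C1-C8 bond order of 0.55 at the transition state and a C1-C3 bond order of 0.05. The remaining three bonds on the list show a C3-C5 bond order of 1.67, a C8-C5 bond order of 1.05 and an N9-C8 bond order of 1.12. Put as progress, C1-C8 stands at 57% of its change in bond order, and C1-C3 stands at 95% of its change in bond order. The two forming and breaking bonds have made 76% of their change in bond order on average. As for the course of the path, the path runs in one stage, and along the path C1-C3 changes before C1-C8. The two bonds come to a synchronicity of 0.75 at the transition state. On the position along the path, the blind forecast that the transition state would be late holds: the saddle point is late.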